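The forecaster's first thought on seeing `C[C:9](=O)[O:7]/[C:4](C)=[C:2](/Br)[C:3](C(F)(F)F)=[O:6]>>C[C:9](=O)[O:6]/[C:3](C(F)(F)F)=[C:2](/Br)[C:4](C)=[O:7]` was of one acetyl group and the two oxygens that can hold it. As drawn, from left to right, this step is a 1,5-shift of an acyl group between the two oxygens of an enol ester of a 1,3-dicarbonyl compound.

Read the drawing atom by atom. On the left, the acetyl carbon C9 is bonded to O7, O7 stands on C4, and C4 carries the methyl group. C4 is double-bonded to C2, which carries the bromine, and C2 is joined to C3, which carries the trifluoromethyl group and the ketone oxygen O6. On the right, the same groups stand on the same three carbons, and the acetyl group sits on O6. O6-C9 forms and O7-C9 breaks. Along the chain, C3-C2 rises to a double bond and C2-C4 drops to a single bond. At the two ends of the chain, C4-O7 rises to a double bond and O6-C3 drops to a single bond.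

The forecaster pictured C9 bridged by both oxygens at the transition state. The forecaster reasoned that the trifluoromethyl group on C3 would pull in the lone pairs of O6 and leave a poor nucleophile. It reasoned that the ester oxygen O7 would depart readily. The forecaster concluded that swapping a trifluoromethyl ketone for a methyl ketone would leave the step close to thermoneutral. The transition state should then be central, with the two partial bonds about equal in length. The forecaster guessed one length for each of those two bonds. It reasoned that the barrier would depend on a weak carbonyl nucleophile meeting an acyl carbon of modest electrophilicity. It also thought that folding the planar enone out of conjugation would add to the barrier. It then guessed a figure for that barrier.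

Now to the computed structures. The calculation locates a saddle point between the two ends, with a single imaginary frequency of 374i cm-1. Along the path the bonds change in one stage.

How far do the two oxygens stand from the moving carbon? The left-hand structure starts with O7-C9 at 1.39 Å at the reactant end of the path. The optimised saddle point has O7-C9 at 1.79 Å at the transition state, and the forecast of 1.94 Å for O7-C9 came out 0.15 Å too long, which counts as a hit. On the other side of C9 it has O6-C9 at 1.78 Å, and the forecast of 1.92 Å for O6-C9 came out 0.14 Å too long, which counts as a hit. The right-hand structure finishes with O6-C9 at 1.39 Å at the product end of the path.

Distances alone leave open how far each bond has come. For that question, by bond order is meant the Wiberg bond order in the IAO basis, by charge the IAO charge, at B3LYP-D3(BJ)/def2-SVP. The two bonds at C9 appear as O6-C9 with a bond order of 0.42 at the transition state and O7-C9 with a bond order of 0.42. Along the carbon chain the saddle point has C3-C2 with a bond order of 1.38 and C2-C4 with a bond order of 1.26. The two ketone and enol positions show O6-C3 with a bond order of 1.42 and C4-O7 with a bond order of 1.46. The motion itself divides this way: O6-C9 makes up 49% of the stretching of the two forming and breaking bonds in the imaginary mode, and O7-C9 makes up 51% of the stretching of the two forming and breaking bonds in the imaginary mode. Counted by bond order, O6-C9 stands at 44% of its change in bond order at the transition state, and O7-C9 stands at 57% of its change in bond order. On average the two forming and breaking bonds stand at 51% of their change in bond order. As to where the saddle point lies along the path, the blind forecast that the transition state would be central holds: the transition state is central.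

Next, the three atoms at the heart of the exchange. The calculation assigns a charge of -0.36 e on O6 at the reactant end of the path and a charge of -0.38 e on O6 at the transition state. The other oxygen goes with a charge of -0.33 e on O7 at the reactant end of the path and a charge of -0.38 e on O7 at the transition state. The moving carbon goes with a charge of 0.54 e on C9 at the reactant end of the path and a charge of 0.55 e on C9 at the transition state.

That leaves the energy, which is what a chemist planning around this step wants to know.

Barriers are counted from the minimum at the reactant end of the path; unless something else is named they are given in free energy (low modes after Grimme, 1 atm), in the gas phase, at ωB97M-V/def2-TZVP//B3LYP-D3(BJ)/def2-SVP. The exchange as drawn comes with a 0.0 kcal/mol reaction energy in free energy (low modes after Grimme, 1 atm) between the minima at the two ends of the path at ωB97M-V/def2-TZVP//B3LYP-D3(BJ)/def2-SVP in the gas phase. The saddle point stands at a barrier of 15.8 kcal/mol in free energy (low modes after Grimme, 1 atm) above the minimum at the reactant end of the path at ωB97M-V/def2-TZVP//B3LYP-D3(BJ)/def2-SVP in the gas phase. The blind forecast of 31.0 kcal/mol for the barrier in free energy (low modes after Grimme, 1 atm) above the minimum at the reactant end of the path at ωB97M-V/def2-TZVP//B3LYP-D3(BJ)/def2-SVP in the gas phase came out 15.2 kcal/mol too high.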